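How do I read this step, and how high is its barrier? Let us take the groups at the reacting atoms straight from the drawing, `N#CC/C=[C:6]1/[CH2:8][C:4](=O)[O:7]1>>N#CCC=[C:6]=[CH2:8].O=[C:4]=[O:7]`. As drawn, from left to right, this step is a loss of carbon dioxide from a 4-alkylidene beta-lactone to an allene. The reactant `N#CC/C=[C:6]1/[CH2:8][C:4](=O)[O:7]1` holds a four-membered ring of C6, C8, C4 and O7. C4 carries the carbonyl oxygen and is bonded to O7, and C8 is a methylene group between C4 and C6. C6 bears an exocyclic double bond to a carbon with one hydrogen, and that carbon holds a methylene group with the cyano group on it. Two bonds break: C8-C4 and O7-C6. C8-C6 rises to a double bond: in `[CH2:8]=[C:6]=CCC#N`, C6 is the central carbon of the allene and C8 its methylene end. C4-O7 rises to a double bond, and C4 bears two double-bonded oxygens in `O=C=O`. Electronic energies in the gas phase, barriers from the reactant at its lowest located minimum; both levels on geometries from B3LYP-D3(BJ)/def2-SVP. +3.9 kcal/mol: by so much this step's barrier moves from B3LYP-D3(BJ)/def2-SVP, 47.6 kcal/mol, to ωB97M-V/def2-TZVP, 51.5 kcal/mol. Over 60 steps of the class, computed alike, that change has a median of +3.9 kcal/mol; its middle eight tenths run from +3.3 kcal/mol to +4.5 kcal/mol: this step lies inside that span. An estimate for a next step of the class computed alike: its barrier at B3LYP-D3(BJ)/def2-SVP and the class's median on top, 0.6 kcal/mol either way, for the barrier at ωB97M-V/def2-TZVP; eight of ten or more of the counted steps bear that out. This step itself: 47.6 kcal/mol at B3LYP-D3(BJ)/def2-SVP against 51.5 kcal/mol at ωB97M-V/def2-TZVP, 3.9 kcal/mol apart; with the median added 51.5 kcal/mol, 0.0 kcal/mol apart: within the allowance. This step is itself among the 60 steps counted.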